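`CC(C)(C)/[C:1](=[N:5]\C)[C:2](C)=[N+:3]=[N-:7]`

Bonds to track, by label: N5-N7, C1-C2, N5-C1 and N3-N7, all in `CC(C)(C)/[C:1](=[N:5]\C)[C:2](C)=[N+:3]=[N-:7]>>CC(C)(C)[c:1]1[n:5](C)[n:7][n:3][c:2]1C`. As drawn, from left to right, this step is a ring closure of an alpha-diazoimine to a 1,2,3-triazole. Of the four, N5-N7 is the one new bond, and nothing on the list breaks outright: every link of the reactant stays in place, and the rest of the change lies in bond orders.

Reactant, reading along the chain of reacting atoms: N5, C1, C2, N3, N7. N5 is the imine nitrogen; it carries a methyl group and is drawn double to C1. C1 carries the tert-butyl group, and a single bond joins it to C2. C2 carries the second methyl group and is the diazo carbon, drawn double to N3. N3 bears the formal plus charge and is drawn double to the terminal N7, which bears the formal minus charge and has no other neighbour. Both formal charges sit on the diazo unit. The tert-butyl group and the two methyl groups are substituents on the chain, and none of their bonds changes. N5 and N7 stand at the two ends of this five-atom chain, so those ends are what has to meet.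

N5-N7 forms and closes the five-membered ring of the triazole, with ring order C1, N5, N7, N3, C2. N5 now bears its methyl group between two ring bonds, N3 and N7 are ring nitrogens with no substituent, and no formal charge remains. In a Kekulé drawing of the ring, N5-C1 and C2-N3 drop to single bonds and C1-C2 rises to a double bond.

Gas phase, electronic energies, barriers from the reactant at its lowest located minimum; the geometries come from B3LYP-D3(BJ)/def2-SVP. From B3LYP-D3(BJ)/def2-SVP to ωB97M-V/def2-TZVP this step's barrier goes from 8.4 kcal/mol to 7.9 kcal/mol: by -0.5 kcal/mol. Its class, 65 steps computed alike, has a median of +1.9 kcal/mol for that change, with eight of ten from +0.4 kcal/mol to +2.6 kcal/mol: this step lies under the lower end of that span. What to allow for on a next step of this class computed alike: 1.5 kcal/mol around the barrier at B3LYP-D3(BJ)/def2-SVP with the class's median added, as in eight of ten or more of these steps. For this step the sum did not come within the allowance: 10.3 kcal/mol, 2.4 kcal/mol from its barrier at ωB97M-V/def2-TZVP; taken as it is, the barrier at B3LYP-D3(BJ)/def2-SVP misses that at ωB97M-V/def2-TZVP by 0.5 kcal/mol; this step is itself among the 65 steps counted.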